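On the left of `C=[CH:8][NH:1][C:4](N)=[O:7]>>[H]/[N:1]=[C:4](\N)[O:7][CH:8]=C`, N1 carries a vinyl group through its inner carbon C8 and also one hydrogen, while C4 carries an amino group and the doubly bound O7. A carbon-oxygen bond forms, a carbon-nitrogen bond breaks, a carbon-nitrogen single bond becomes a double bond and a carbon-oxygen double bond becomes a single bond: this pattern the step shares with the other members of its class, steps that start from one molecule, all from two public data sets, all recomputed alike. Of a structure only the changing bonds, and which of them have an atom in common, decide on membership; 10 non-hydrogen atoms is the largest member's size. The reactant `C=[CH:8][NH:1][C:4](N)=[O:7]` is a urea with a vinyl group on one of its two nitrogens. C4 is the carbonyl carbon, and it stands between N1 and the unsubstituted amino nitrogen. O7 is bound to C4 alone at the start. C8 bears one hydrogen, and its double bond runs to the methylene end of the vinyl group. The oxygen and the inner vinyl carbon are separated by two atoms, N1 and the carbonyl carbon, and they become directly joined here. C8-N1 breaks and C8-O7 forms. C4-N1 rises to a double bond, and C4-O7 drops to a single bond. At the saddle point C8, N1, C4 and O7 form a ring of four atoms. The product `[H]/[N:1]=[C:4](\N)[O:7][CH:8]=C` is an isourea: O7 now bears both C4 and the vinyl group, and N1 bears its hydrogen and a double bond to C4. Barriers from the minimum at the reactant end of the path, in electronic energy, in the gas phase, on geometries optimised at B3LYP-D3(BJ)/def2-SVP. 68.7 kcal/mol at M06-2X/def2-TZVP, 66.4 kcal/mol at ωB97M-V/def2-TZVP: this step's barrier moves by -2.3 kcal/mol between the two. The class's own record, 122 steps computed alike: a median move of -2.3 kcal/mol, eight of ten from -3.6 kcal/mol to -1.6 kcal/mol: this step lies inside that span. What carries over to a next step computed alike is the barrier at M06-2X/def2-TZVP plus the class's median, with an allowance of 1.3 kcal/mol, as an estimate of the barrier at ωB97M-V/def2-TZVP: in the class itself that held for eight of ten or more of the steps. Left as it stands, this step's 68.7 kcal/mol at M06-2X/def2-TZVP lies 2.3 kcal/mol from its barrier at ωB97M-V/def2-TZVP; once the median is added the distance is 0.0 kcal/mol (the sum: 66.4 kcal/mol): within the allowance. This step belongs to the 122 steps counted.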